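On the board we have `C[Si](C)(C)[C:1]1=[CH:6][CH2:9][O:3][C:2](=O)[CH2:7]1>>C[Si](C)(C)[C:1]([CH:6]=[CH2:9])=[CH2:7].O=[C:2]=[O:3]`. Let us read the left side slowly, atom by atom. We see a six-membered ring with one oxygen in it. The trimethylsilyl group sits on C1, and C1 carries the ring double bond to C6. C7, a methylene, lies between C1 and the carbonyl carbon C2. C9, also a methylene, lies between C6 and the ring oxygen O3.

Now we read across to the right side. C7-C2 and C9-O3 break. C7-C1 and C6-C9 each rise to a double bond, C1-C6 drops to a single bond, and O3-C2 rises to a double bond in the carbon dioxide.

As drawn, from left to right, this step is a retro-hetero-Diels-Alder loss of carbon dioxide from a 3,6-dihydro-2-pyranone to a diene.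

We work from one set of geometries. The saddle point and the minima on both sides are optimised at B3LYP-D3(BJ)/def2-SVP, and every other level is a single point on those geometries. How high is this saddle point above the ring? What does each change of level do to that number? And where do the separated products lie relative to the ring?

What follows is electronic energy at B3LYP-D3(BJ)/def2-SVP in the gas phase wherever nothing else is named, with each barrier counted from the reactant at its lowest located minimum.

We take the other levels one at a time, starting with the shifts. Our starting point is the level with the older-style name on the board: going from B3LYP-D3(BJ)/def2-SVP to B3LYP/6-31G(d)//B3LYP-D3(BJ)/def2-SVP, in electronic energy in the gas phase, moves the barrier, counted from the reactant at its lowest located minimum, by 0.6 kcal/mol, which counts as about the same. Now we turn to the level that differs from the geometry's own in its basis set alone: going from B3LYP-D3(BJ)/def2-SVP to B3LYP-D3(BJ)/def2-TZVP//B3LYP-D3(BJ)/def2-SVP, in electronic energy in the gas phase, lowers the barrier, counted from the reactant at its lowest located minimum, by 2.5 kcal/mol. Two levels with other functionals and other basis sets remain on our list. For the one, going from B3LYP-D3(BJ)/def2-SVP to M06-2X/6-311+G(d,p)//B3LYP-D3(BJ)/def2-SVP, in electronic energy in the gas phase, raises the barrier, counted from the reactant at its lowest located minimum, by 6.4 kcal/mol. For the other, going from B3LYP-D3(BJ)/def2-SVP to ωB97X-D/def2-TZVP//B3LYP-D3(BJ)/def2-SVP, in electronic energy in the gas phase, raises the barrier, counted from the reactant at its lowest located minimum, by 5.1 kcal/mol.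

With the shifts on the board, we can write the barriers themselves beside them. Starting from the geometry's own level and keeping the same order, the barrier in electronic energy above the reactant at its lowest located minimum in the gas phase, always with the saddle point and the minima on both sides as optimised at B3LYP-D3(BJ)/def2-SVP, comes to 39.2 kcal/mol at B3LYP-D3(BJ)/def2-SVP, 39.8 kcal/mol at B3LYP/6-31G(d), 36.7 kcal/mol at B3LYP-D3(BJ)/def2-TZVP, 45.6 kcal/mol at M06-2X/6-311+G(d,p) and 44.3 kcal/mol at ωB97X-D/def2-TZVP.

Now we set the right side of the board against the left. For the ring on one side and the diene with carbon dioxide on the other, the calculation gives a reaction energy in electronic energy between the separate, relaxed molecules of the two sides at B3LYP-D3(BJ)/def2-SVP in the gas phase that comes to 4.2 kcal/mol. Beside it we write a reaction energy in electronic energy between the separate, relaxed molecules of the two sides at B3LYP/6-31G(d)//B3LYP-D3(BJ)/def2-SVP in the gas phase that comes to 1.7 kcal/mol, and then a reaction energy in electronic energy between the separate, relaxed molecules of the two sides at B3LYP-D3(BJ)/def2-TZVP//B3LYP-D3(BJ)/def2-SVP in the gas phase that comes to -1.9 kcal/mol. The list closes with a reaction energy in electronic energy between the separate, relaxed molecules of the two sides at M06-2X/6-311+G(d,p)//B3LYP-D3(BJ)/def2-SVP in the gas phase that comes to 3.9 kcal/mol and a reaction energy in electronic energy between the separate, relaxed molecules of the two sides at ωB97X-D/def2-TZVP//B3LYP-D3(BJ)/def2-SVP in the gas phase that comes to 2.1 kcal/mol.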